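Study note on one step, read from the drawing: `COC(=O)[C:6]1=[C:9](OC(F)(F)F)[C@@H:4]2[CH:8]=[CH:2][C@H:3]1[CH2:10][CH2:1]2>>COC(=O)[c:6]1[c:9](OC(F)(F)F)[cH:4][cH:8][cH:2][cH:3]1.[CH2:10]=[CH2:1]`.

The reacting atoms are C3, C4, C10 and C1. C3 and C4 carry one hydrogen each. C3 is bonded to C6, which bears the methyl ester group through its carbonyl carbon, and C4 is bonded to C9, which bears the trifluoromethoxy group through oxygen. C10 and C1 are methylene carbons.

As drawn, from left to right, this step is a retro-Diels-Alder loss of an alkene from a bicyclooctadiene to an arene.

The reactant is bicyclic, with three bridges running between C3 and C4. One bridge is C6 and C9, joined by a double bond and carrying both substituents. Another is C2 and C8, also joined by a double bond, with one hydrogen on each carbon. The third is the saturated pair C10 and C1. C3 and C4 are drawn as stereocentres in the reactant, and neither is a stereocentre on the product side.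

Two bonds break: C4-C1 and C3-C10. No link between two atoms appears that the reactant lacks. The pair C10 and C1 leaves as ethene, one of the two products, and C10-C1 rises to a double bond. C3, C6, C9, C4, C8 and C2 make up the benzene ring of the other product, a methyl benzoate with the trifluoromethoxy group on the neighbouring ring carbon. C4-C9, C4-C8, C6-C3 and C3-C2, single in the reactant, each gain double-bond character. C9-C6 and C2-C8, double in the reactant, are ring bonds of the arene.

Electronic energies in the gas phase are used throughout; reaction energies are differences between the separate, relaxed molecules of the two sides; the geometries come from B3LYP-D3(BJ)/def2-SVP and stay the same at both levels. The reaction energy of this step is 1.1 kcal/mol at M06-2X/def2-TZVP, 4.4 kcal/mol at ωB97M-V/def2-TZVP: a shift of +3.3 kcal/mol. Among the 149 steps counted for this class, the median shift is +3.3 kcal/mol and eight of ten fall between +2.9 kcal/mol and +3.8 kcal/mol; this step is among those counted and lies inside that span. For a further step of this class, the class's rule gives its reaction energy at ωB97M-V/def2-TZVP as the one at M06-2X/def2-TZVP plus 3.3 kcal/mol, give or take 0.5 kcal/mol, that span's farthest reach from its median; what the margin covers is the shift's spread among the counted steps, not the error of either level. On this step 1.1 kcal/mol plus 3.3 kcal/mol gives 4.4 kcal/mol, which is the value computed at ωB97M-V/def2-TZVP to the tenth.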